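The forecaster worked blind: it could see the structures, the bonds that change, the level and the medium, and it could see none of the calculated numbers. The reaction as drawn is `C[N+:2](=[CH2:1])[N-:5]C(=O)C(F)(F)F.CO[C:7]#[C:8]C>>CO[C:7]1=[C:8](C)[N:5](C(=O)C(F)(F)F)[N:2](C)[CH2:1]1`. The step drawn here, read from left to right, is a 1,3-dipolar cycloaddition of an azomethine imine to an alkyne. Partner A is `[CH2:1]=[N+:2](C)[N-:5]C(=O)C(F)(F)F`, which bears C1, N2 and N5, and partner B is `C[C:8]#[C:7]OC`, which bears C7 and C8. The trifluoroacetyl group stands on N5 and a methyl group on N2, and C1 is the methylene end. C7 bears the methoxy group and C8 a methyl group. C1-C7 and N5-C8 are the new bonds, C1-N2 drops to a single bond and C7-C8 drops to a double bond. The product as drawn holds a five-membered ring.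

The forecaster reasoned that the trifluoroacetyl group would draw density from the dipole, make C1 the electrophilic end and dull N5 as a nucleophile. It reasoned that the methoxy group would push density onto C8 and leave C7 as the electrophilic carbon of the alkyne. The forecaster judged that this orientation would pair electrophilic C1 with electrophilic C7 and dull N5 with nucleophilic C8. It expected a poor orbital match from that pairing. The forecaster reasoned that this match, the entropy of closing a ring and the bending of the alkyne should all push the barrier up. The forecaster expected C1-C7 to be the shorter of the two forming bonds because C1 should carry the largest acceptor character and the carbon bearing the methoxy group should be the more polarizable. It expected the amide-like nitrogen to leave N5-C8 the longer. The forecaster concluded that a strongly exergonic step with such a barrier should have a central transition state.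

Now to the calculation. The setting, unless another is named: free energy (low modes after Grimme, 1 atm), ωB97M-V/def2-TZVP//B3LYP-D3(BJ)/def2-SVP, the gas phase, with a barrier measured from the complex of the two partners. How high is the saddle point? Keeping the structures of the saddle point and of the minima on both sides as B3LYP-D3(BJ)/def2-SVP gave them, the barrier in free energy (low modes after Grimme, 1 atm) above the complex of the two partners in the gas phase is 17.7 kcal/mol at B3LYP-D3(BJ)/def2-SVP, 16.3 kcal/mol at B3LYP-D3(BJ)/6-31G(d), 21.0 kcal/mol at ωB97X-D/6-311+G(d,p), 20.4 kcal/mol at ωB97X-D/def2-SVP and 20.7 kcal/mol at ωB97M-V/def2-TZVP. The blind forecast of 24.0 kcal/mol for the barrier in free energy (low modes after Grimme, 1 atm) above the complex of the two partners at ωB97M-V/def2-TZVP//B3LYP-D3(BJ)/def2-SVP in the gas phase turned out 3.3 kcal/mol too high. The path has a single stage. The step as a whole comes with a -45.0 kcal/mol reaction energy at ωB97M-V/def2-TZVP//B3LYP-D3(BJ)/def2-SVP in the gas phase, in free energy (low modes after Grimme, 1 atm), between the minima at the two ends of the path.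

Next come the frontier orbitals of the two partners. The gap from the HOMO of partner B to the LUMO of partner A at B3LYP-D3(BJ)/def2-SVP, 3.9 eV, is smaller than the gap from the HOMO of partner A to the LUMO of partner B at B3LYP-D3(BJ)/def2-SVP, 8.5 eV. What the two shapes at the saddle point cost is the next question. The electronic distortion energy of partner A at B3LYP-D3(BJ)/def2-SVP in the gas phase, 12.9 kcal/mol, and that of partner B, 12.5 kcal/mol, are about the same. Against that stands an electronic interaction energy of -20.3 kcal/mol between the two distorted partners at the transition state at B3LYP-D3(BJ)/def2-SVP in the gas phase.

Then the geometry. The new carbon-carbon bond reaches a C1-C7 distance of 1.51 Å at the product end of the path, and the optimised saddle point shows a C1-C7 distance of 2.05 Å at the transition state. The forecast of 2.20 Å for C1-C7 turned out 0.15 Å too long, which counts as a hit. The new carbon-nitrogen bond reaches an N5-C8 distance of 1.44 Å at the product end of the path, and the saddle point shows an N5-C8 distance of 2.69 Å at the transition state. The forecast of 2.35 Å for N5-C8 turned out 0.34 Å too short.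

How far have the two new bonds come at the saddle point? By bond order is meant the Wiberg bond order in the IAO basis, by charge the IAO charge, at B3LYP-D3(BJ)/def2-SVP. The structure there has a C1-C7 bond order of 0.37 at the transition state and an N5-C8 bond order of 0.14. Beside them stand a C1-N2 bond order of 1.38 and a C7-C8 bond order of 2.34. C1-C7 has covered 38% of the way to its product bond order, and N5-C8 has covered 14% of the way to its product bond order. C1-C7 is further along than N5-C8 at the transition state. On average the two forming bonds stand at 26% of their change in bond order at the transition state. The same structure carries a synchronicity of 0.54 at the transition state. The blind forecast that the transition state would be central does not hold: this is an early transition state.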